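`C=C/[CH:5]=[CH:9]\[CH:1]=[CH:6]/[CH2:7]COC>>C=C[CH2:5]/[CH:9]=[CH:1]\[CH:6]=[CH:7]\COC`

`C=C/[CH:5]=[CH:9]\[CH:1]=[CH:6]/[CH2:7]C1CCC1>>C=C[CH2:5]/[CH:9]=[CH:1]\[CH:6]=[CH:7]\C1CCC1`

The two reactions drawn here belong to one class: read from left to right, each is a [1,5]-sigmatropic hydrogen shift.

A single group separates the two reactants: the methoxymethyl member carries a methoxymethyl group where the cyclobutyl member carries a cyclobutyl group. In each reactant this group stands on C7, an atom that loses a bond in the reaction. The methoxymethyl group is a methylene carbon bearing a methoxy oxygen. The cyclobutyl group is a four-membered carbon ring, joined to the chain through one ring carbon. Each reactant is an open chain of seven carbon atoms with three double bonds, alternating with single bonds: a terminal vinyl group, then the double bonds C9-C5 and C6-C1. C7 ends the chain as a saturated carbon that bears H7, a second hydrogen and the changed group. In both reactions H7-C5 forms and H7-C7 breaks, which carries H7 along the chain from C7 to C5. In the same step, C7-C6 and C1-C9 each rise to a double bond, and C6-C1 and C9-C5 each drop to a single bond. In each product, C5 is a methylene carbon between the vinyl group and a diene made up of C1-C9 and C7-C6. C7 keeps its group and stands at one end of that diene.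

Which barrier is the lower is said only for gaps over 1.0 kcal/mol; both levels use one set of geometries, optimised at B3LYP-D3(BJ)/def2-SVP; the kind of energy and the medium stay the same throughout: electronic energy, in the gas phase; the two barriers have the same kind of zero: the reactant at its lowest located minimum.

The methoxymethyl member comes to a barrier of 41.1 kcal/mol at M06-2X/def2-TZVP, the cyclobutyl member to one of 42.5 kcal/mol, a gap of 1.4 kcal/mol with the methoxymethyl member as the lower.

At ωB97M-V/def2-TZVP the barrier is 40.6 kcal/mol for the methoxymethyl member and 41.9 kcal/mol for the cyclobutyl member; the gap is 1.3 kcal/mol, and the lower barrier is the methoxymethyl member's.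

From M06-2X/def2-TZVP to ωB97M-V/def2-TZVP the methoxymethyl member's barrier moves by -0.5 kcal/mol and the cyclobutyl member's by -0.6 kcal/mol; taken as the cyclobutyl member's barrier less the methoxymethyl member's, the gap is +1.4 kcal/mol at M06-2X/def2-TZVP and +1.3 kcal/mol at ωB97M-V/def2-TZVP, a move of 0.1 kcal/mol.

Across 243 counted pairs of 139 reactions in this class, the median size of a barrier's move is 0.2 kcal/mol, that of a gap's move 0.2 kcal/mol; 0.5 kcal/mol or less is the move of eight gaps in ten; taken over the 111 pairs whose gap is called at M06-2X/def2-TZVP: the same order at ωB97M-V/def2-TZVP in 102, the other order in none, too close to call in 9; this pair is among those counted.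

When a further pair of the class is taken up, the estimate of the gap at ωB97M-V/def2-TZVP is the gap at M06-2X/def2-TZVP, to within 0.5 kcal/mol in eight cases of ten; a single barrier moves no further here than a gap: 0.2 kcal/mol in the median against 0.2 kcal/mol; how true either level is lies outside these numbers.

With 0.1 kcal/mol, the move of this pair's gap lies within the allowance of 0.5 kcal/mol; the order of the two holds, with the methoxymethyl member the lower at M06-2X/def2-TZVP as at ωB97M-V/def2-TZVP.

How often such an estimate holds was counted on some computed cases of the class; for further cases it may hold less often.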